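`CC(C)[C:2]#[N+:8][O-:4].COC[CH:3]=[CH2:7]>>COC[C@@H:3]1[C:2](C(C)C)=[N:8][O:4][CH2:7]1`

`C=C[C:2]#[N+:8][O-:4].COC[CH:3]=[CH2:7]>>C=C[C:2]1=[N:8][O:4][CH2:7][C@@H:3]1COC`

Read from left to right, both reactions drawn here are of one class: each is a 1,3-dipolar cycloaddition of a nitrile oxide to an alkene.

The alkene is the same in the isopropyl member and the vinyl member: allyl methyl ether, whose double bond C3-C7 joins C3, the carbon bearing the methoxymethyl group, to the terminal methylene carbon C7. The reacting unit of the other molecule is also the same: a nitrile oxide with the chain C2, N8, O4, in which C2 is triply bonded to N8, N8 carries a formal positive charge and O4 a formal negative charge. In both reactions two bonds form, C2-C3 and O4-C7, and no bond breaks. C2-N8 drops to a double bond and C3-C7 drops to a single bond. The one group that is changed sits on C2: an isopropyl group in the isopropyl member, a vinyl group in the vinyl member. It is attached directly to an atom that gains a bond and lies outside the reacting atoms. Each product is an isoxazoline, a five-membered ring running through C2, N8, O4, C7 and C3, free of formal charges; C2 keeps the changed group and C3 keeps the methoxymethyl group.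

Both members' barriers are counted from the separated molecules; every barrier below is an electronic energy in the gas phase; both levels are asked on one set of geometries, optimised at B3LYP-D3(BJ)/def2-SVP; two barriers that lie 1.0 kcal/mol or less apart count as too close to call. For the isopropyl member the barrier at B3LYP-D3(BJ)/def2-SVP is 7.4 kcal/mol, for the vinyl member it is 9.0 kcal/mol; the gap is 1.6 kcal/mol, and the lower barrier is the isopropyl member's. At B3LYP-D3(BJ)/def2-TZVP, the isopropyl member has a barrier of 11.1 kcal/mol and the vinyl member one of 12.3 kcal/mol, a gap of 1.2 kcal/mol with the isopropyl member as the lower. The change from B3LYP-D3(BJ)/def2-SVP to B3LYP-D3(BJ)/def2-TZVP moves the isopropyl member's barrier by +3.7 kcal/mol and the vinyl member's by +3.3 kcal/mol; the gap between the two, counted as the vinyl member's barrier less the isopropyl member's, changes from +1.6 kcal/mol to +1.2 kcal/mol, by 0.4 kcal/mol. For the 781 pairs counted in this class, which 884 reactions make up, by size, the median move is 2.8 kcal/mol for a barrier and 0.3 kcal/mol for a gap, and eight gaps of ten move by 0.7 kcal/mol or less; 445 of the pairs have a gap that is called at B3LYP-D3(BJ)/def2-SVP: at B3LYP-D3(BJ)/def2-TZVP the order is kept in 378 of these, turned round in none and too close to call in 67; the count holds this pair too. Where a further pair of the class comes in, the gap at B3LYP-D3(BJ)/def2-SVP carries over to B3LYP-D3(BJ)/def2-TZVP as it is, within 0.7 kcal/mol in eight cases of ten; the barriers themselves move at least twice as far: 2.8 kcal/mol in the median against 0.3 kcal/mol; how true either level is lies outside these numbers. Here the gap moves by 0.4 kcal/mol and so lies within the 0.7 kcal/mol that eight of ten keep; and the order stands: the lower barrier is the isopropyl member's at B3LYP-D3(BJ)/def2-SVP and at B3LYP-D3(BJ)/def2-TZVP.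

How often such an estimate holds was counted on some computed cases of the class; for further cases it may hold less often.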